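`Fc1cccc(-c2cn[c:9]([N:7]=[N+:1]=[N-:6])[n:5]c2)c1`

What has to be made and broken among N5, N6, N1, N7 and C9 in `Fc1cccc(-c2cn[c:9]([N:7]=[N+:1]=[N-:6])[n:5]c2)c1>>Fc1cccc(-c2cn[c:9]3[n:7][n:1][n:6][n:5]3c2)c1`, and what barrier belongs to that step?

As drawn, from left to right, this step is an azide-tetrazole ring closure. The one bond to make is N5-N6, and the structures show no bond that breaks outright. C9-N7 and N1-N6 are bonds on both sides of the arrow; what changes in them is their order, and the drawing alone does not give the size of that change.

Now take the reactant. It is a pyrimidine: a six-membered ring with two nitrogens, N5 and an unlabelled one, and C9 is the carbon between them. C9 carries the azide group through N7. The chain runs from N7 through N1 to N6, with a formal plus charge on N1 and a formal minus charge on N6. N6 is the terminal atom, bonded to N1 alone, while N5 is bonded to C9 and to a ring carbon that bears a hydrogen. The carbon across the ring from C9 carries a phenyl ring with one fluorine, meta to the link. None of the atoms of that phenyl ring bears a label, and it is drawn unchanged on both sides.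

In the product, the new N5-N6 bond closes a five-membered ring of C9, N7, N1, N6 and N5, which shares C9 and N5 with the six-membered ring. N5 now bears three ring bonds, to C9, N6 and the ring carbon, and N6 sits between N1 and N5. The product is drawn with no formal charges.

Geometries from B3LYP-D3(BJ)/def2-SVP; on them electronic energies in the gas phase, barriers from the reactant at its lowest located minimum. This step's barrier reads 25.0 kcal/mol at B3LYP-D3(BJ)/def2-SVP and 24.8 kcal/mol at B3LYP-D3(BJ)/def2-TZVP, a move by -0.2 kcal/mol. The class's own record, 355 steps computed alike: a median move of -0.1 kcal/mol, eight of ten from -0.5 kcal/mol to +0.7 kcal/mol: this step lies inside that span. Between B3LYP-D3(BJ)/def2-SVP and B3LYP-D3(BJ)/def2-TZVP the class's median move is small, -0.1 kcal/mol: on a next step of this class computed alike it is the allowance that counts: 0.8 kcal/mol around the barrier at B3LYP-D3(BJ)/def2-SVP with the median added, as in eight of ten or more of these steps. Tried on this step: 24.9 kcal/mol expected, 24.8 kcal/mol found at B3LYP-D3(BJ)/def2-TZVP: off by 0.1 kcal/mol, inside the allowance.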